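Start with the groups on the reacting atoms, all of which can be read straight off the drawn reaction: `C/[N+:8]([CH2-:2])=[CH:6]/C#N.CC(C)(C)[C:3]#[CH:4]>>CC(C)(C)[C:3]1=[CH:4][CH2:2][N:8](C)[C@@H:6]1C#N`. As drawn, from left to right, this step is a 1,3-dipolar cycloaddition of an azomethine ylide to an alkyne.

The ylide, `C/[N+:8]([CH2-:2])=[CH:6]/C#N`, has a chain of three atoms at its working end: C2, N8 and C6. N8, in the middle, carries the formal positive charge and a methyl group. C2, at one end of the chain, is an unsubstituted methylene carbon with two hydrogens, and it carries the formal negative charge. C6, at the other end, bears one hydrogen and a cyano group, and a double bond joins it to N8. The two ends of the chain are therefore unlike each other: one has only hydrogens, and the other has the cyano group.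

The alkyne, `CC(C)(C)[C:3]#[CH:4]`, is a terminal one, and its two ends are also unlike each other. C3 bears a tert-butyl group, with the quaternary carbon of that group attached directly to the triple bond. C4 bears one hydrogen.

The drawn connection puts the cyano-bearing carbon onto the tert-butyl-bearing carbon, and the methylene carbon onto the alkyne carbon that holds the hydrogen. Two bonds form in this step: C6-C3 and C2-C4. C3-C4 is a triple bond in the alkyne and a double bond in the product.

The product is a five-membered ring of C3, C4, C2, N8 and C6, neutral overall and with no formal charges. Its one ring double bond lies between C3 and C4, where C3 keeps the tert-butyl group and C4 its hydrogen. N8 holds its methyl group and three single bonds, C2 is a ring methylene, and C6 is a stereocentre bearing hydrogen and the cyano group.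

The geometries come from B3LYP-D3(BJ)/def2-SVP; the barriers, electronic energies in the gas phase, count from the complex of the two partners. Counted from the separated molecules this step's barrier at B3LYP-D3(BJ)/def2-SVP is 1.7 kcal/mol: the two first bind to a complex 6.4 kcal/mol below them, and it is from that complex that the climb to the saddle point starts; so the barriers here count from it. The depth of the complex is no sharp number here: in a double-zeta basis close partners borrow each other's basis functions, and that lowers both the complex and the transition state by a few kcal/mol against the separated molecules. From B3LYP-D3(BJ)/def2-SVP to B3LYP-D3(BJ)/def2-TZVP this step's barrier goes from 8.1 kcal/mol to 9.5 kcal/mol: by +1.4 kcal/mol. The 137 steps of its class computed alike show +0.9 kcal/mol in the median for that change, eight of ten between +0.2 kcal/mol and +1.4 kcal/mol: this step lies at the upper edge of that span. In eight of ten or more of these steps the class's median, added to the barrier at B3LYP-D3(BJ)/def2-SVP, gave the barrier at B3LYP-D3(BJ)/def2-TZVP to within 0.7 kcal/mol: on a next step of the class computed alike allow for that much. On this step itself 8.1 kcal/mol with the median added gives 9.0 kcal/mol, 0.5 kcal/mol from the 9.5 kcal/mol at B3LYP-D3(BJ)/def2-TZVP: within that allowance; taken as it is, the barrier at B3LYP-D3(BJ)/def2-SVP misses that at B3LYP-D3(BJ)/def2-TZVP by 1.4 kcal/mol; this step is one of the 137 steps counted.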